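A: Here is the step as drawn: `CCO[C:4]1=[C:8](C(F)(F)F)[C@@H:1]2CC[C@H:7]1[C:5]2=[O:3]>>CCO[C:4]1=[CH:7]CC[CH:1]=[C:8]1C(F)(F)F.[C-:5]#[O+:3]`. Look at the atoms around the carbonyl. C5 is double-bonded to O3 and bridges C1 and C7. C1 and C7 each carry one hydrogen and one ring methylene, and those two methylenes are joined to each other. Next to C1 stands C8, which bears the trifluoromethyl group. Next to C7 stands C4, which bears the ethoxy group. C4 and C8 are joined by the drawn double bond.

B: So the carbonyl bridge has a different neighbour on each side. What has to change?

A: As drawn, from left to right, this step is a cheletropic loss of carbon monoxide from a cyclic ketone to a diene. C1-C5 and C7-C5 break. C1-C8 rises to a double bond, C4-C7 rises to a double bond, C5-O3 rises to a triple bond, and C8-C4 drops to a single bond.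

B: Two bonds to one carbon have to go, and the groups beside them are unlike. Do both go in one motion, or does one go and leave an intermediate? What are the lengths?

A: The path opens with C1-C5 measuring 1.54 Å at the reactant end of the path and C7-C5 measuring 1.55 Å. These two bonds then stand at 2.07 Å for C1-C5 and 2.10 Å for C7-C5 at the transition state.

B: Now the bond orders: by bond order is meant the Wiberg bond order in the IAO basis, by charge the IAO charge, at B3LYP-D3(BJ)/def2-SVP. How far has each breaking bond come?

A: The bond order of C1-C5 at the transition state, 0.41, and that of C7-C5, 0.40, are about the same. In terms of progress, C1-C5 stands at 55% of its change in bond order at the transition state, and C7-C5 stands at 56% of its change in bond order. Along the path C7-C5 and C1-C5 change together, and along the path the bonds change in one stage. This is a central transition state.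

B: What about the ring bonds, and the bond to oxygen?

A: Inside the ring the calculation has a bond order of 1.35 for C1-C8 at the transition state, a bond order of 1.33 for C4-C7 and a bond order of 1.29 for C8-C4. The departing carbonyl unit shows a bond order of 2.22 for C5-O3.

B: C5 is the atom that departs with O3. What happens to its charge?

A: That carbon carries a charge of 0.40 e on C5 at the reactant end of the path and a charge of 0.19 e on C5 at the transition state.

B: How high is the pass, and where does the step end?

A: What follows is electronic energy at ωB97X-D/def2-TZVP on geometries from B3LYP-D3(BJ)/def2-SVP in the gas phase, with each barrier counted from the minimum at the reactant end of the path, wherever nothing else is named. The climb comes out as a 40.2 kcal/mol barrier above the minimum at the reactant end of the path, in electronic energy at ωB97X-D/def2-TZVP//B3LYP-D3(BJ)/def2-SVP in the gas phase. For the whole step the calculation has a reaction energy that comes to 7.8 kcal/mol between the minima at the two ends of the path, in electronic energy at ωB97X-D/def2-TZVP//B3LYP-D3(BJ)/def2-SVP in the gas phase.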